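Question: for the step `C[C-:9]([CH:2]=[CH2:1])[N+:3]#[C:5]c1ccc(Br)cc1>>C[C:9]1=[CH:2][CH2:1][C:5](c2ccc(Br)cc2)=[N:3]1`, what does "the barrier" amount to, from where is it counted, and how does the number move with the level of theory?

Answer: C1-C5 is the one new bond. C2-C1 drops to a single bond, C9-C2 rises to a double bond, N3-C5 drops from a triple to a double bond, and no bond breaks. In the reactant, C9 carries the methyl group, the vinyl group and N3, and it bears the formal minus charge. N3 bears the formal plus charge and is joined to C5, which holds the bromophenyl ring. C1 and C5 stand at the two ends of the chain C1, C2, C9, N3, C5, so a ring closes. The product is neutral as drawn and holds a five-membered ring with one nitrogen atom.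

The step drawn here, read from left to right, is a 1,5-electrocyclisation of a C-vinyl nitrile ylide.

How high is the saddle point that lies between these two structures, and above which minimum? For the energies, here the level is ωB97M-V/def2-TZVP//B3LYP-D3(BJ)/def2-SVP in the gas phase, energies are told in electronic energy and a barrier is measured from the reactant at its lowest located minimum, save where something else is named. The calculation finds a barrier of 9.2 kcal/mol above the reactant at its lowest located minimum, in electronic energy at ωB97M-V/def2-TZVP//B3LYP-D3(BJ)/def2-SVP in the gas phase.

The minimum at the reactant end of the path is a second starting point. On that count the step has a barrier of 8.3 kcal/mol above the minimum at the reactant end of the path, in electronic energy at ωB97M-V/def2-TZVP//B3LYP-D3(BJ)/def2-SVP in the gas phase.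

What happens when the structures stay as they are and only the level of theory is exchanged? With the saddle point and the minima on both sides kept as optimised at B3LYP-D3(BJ)/def2-SVP, the barrier in electronic energy above the reactant at its lowest located minimum in the gas phase comes to 11.6 kcal/mol at B3LYP-D3(BJ)/def2-SVP, 11.7 kcal/mol at B3LYP/6-31G(d), 11.6 kcal/mol at M06-2X/6-31G(d), 11.4 kcal/mol at ωB97X-D/def2-SVP and 9.2 kcal/mol at ωB97M-V/def2-TZVP.

How far does each of three of these levels stand from the level that supplied the geometries? For the first of them, set against B3LYP-D3(BJ)/def2-SVP, B3LYP/6-31G(d)//B3LYP-D3(BJ)/def2-SVP moves the barrier, counted from the reactant at its lowest located minimum, by 0.1 kcal/mol: the two values count as about the same; both barriers are in electronic energy in the gas phase. For the second, set against B3LYP-D3(BJ)/def2-SVP, M06-2X/6-31G(d)//B3LYP-D3(BJ)/def2-SVP moves the barrier, counted from the reactant at its lowest located minimum, by 0.0 kcal/mol: the two values count as about the same; both barriers are in electronic energy in the gas phase. For the third, set against B3LYP-D3(BJ)/def2-SVP, ωB97X-D/def2-SVP//B3LYP-D3(BJ)/def2-SVP moves the barrier, counted from the reactant at its lowest located minimum, by 0.2 kcal/mol: the two values count as about the same; both barriers are in electronic energy in the gas phase.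

Where does the step lead once C1-C5 has closed the ring? The path ends with a reaction energy that comes to -53.4 kcal/mol between the minima at the two ends of the path, in electronic energy at ωB97M-V/def2-TZVP//B3LYP-D3(BJ)/def2-SVP in the gas phase. The step also shows a reaction energy that comes to -45.5 kcal/mol between the minima at the two ends of the path, in electronic energy at B3LYP-D3(BJ)/def2-SVP in the gas phase.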